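Start with the drawing: `C/[N:4]=[N+:2](\C)[N-:7]c1cc(F)cc(F)c1.C[C:6]#[CH:3]>>C[N:4]1[N:2](C)[N:7](c2cc(F)cc(F)c2)[C:6](C)=[CH:3]1`. On the nitrogen chain, N4 carries a methyl group, N2 carries a methyl group, and N7 carries a phenyl ring with two fluorines. On the alkyne partner, C6 carries a methyl group and C3 carries a hydrogen. The chain has a formal positive charge on N2 and a formal negative charge on N7, and the product drawn on the right has neither. N4-C3 and N7-C6 are the two bonds that must form, so a ring of five atoms closes, made up of N4, N2, N7, C6 and C3. N4-N2 drops to a single bond. The triple bond C3-C6 appears as a double bond in the ring.

As drawn, from left to right, this step is a 1,3-dipolar cycloaddition of an azimine to an alkyne.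

When I plan a reaction I want one number for the barrier, and one saddle point can be quoted in several ways. How high is it in bare electronic energy? Where does it stand once the vibrations and the thermal terms come in? What do the choices of low-mode treatment and standard state do to it?

Every figure needs its terms stated. Barriers are counted from the separated molecules; unless something else is named they are given in electronic energy, in the gas phase, at ωB97M-V/def2-TZVP//B3LYP-D3(BJ)/def2-SVP. The calculation opens with a barrier in electronic energy above the separated molecules at ωB97M-V/def2-TZVP//B3LYP-D3(BJ)/def2-SVP in the gas phase that comes to 16.8 kcal/mol.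

Zero-point energy is the first correction, and it leaves a barrier in electronic energy with zero-point energy above the separated molecules at ωB97M-V/def2-TZVP//B3LYP-D3(BJ)/def2-SVP in the gas phase that comes to 17.9 kcal/mol. Thermal terms come next, and with them we reach a barrier in enthalpy above the separated molecules at ωB97M-V/def2-TZVP//B3LYP-D3(BJ)/def2-SVP in the gas phase that comes to 17.4 kcal/mol. Read straight against the electronic figure, going from electronic energy to enthalpy at B3LYP-D3(BJ)/def2-SVP in the gas phase moves the barrier, counted from the separated molecules, by 0.6 kcal/mol, which counts as about the same.

The next quantity is the one that goes into a rate constant: what it costs at a given temperature to bring the starting molecules to the transition state. Treating all vibrations as harmonic, the calculation arrives at a barrier in free energy (harmonic, 1 atm) above the separated molecules at ωB97M-V/def2-TZVP//B3LYP-D3(BJ)/def2-SVP in the gas phase that comes to 29.2 kcal/mol. Going from electronic energy to free energy (harmonic, 1 atm) at B3LYP-D3(BJ)/def2-SVP in the gas phase raises the barrier, counted from the separated molecules, by 12.5 kcal/mol. The low vibrational modes can be handled another way, and that route yields a barrier in free energy (low modes after Grimme, 1 atm) above the separated molecules at ωB97M-V/def2-TZVP//B3LYP-D3(BJ)/def2-SVP in the gas phase that comes to 29.8 kcal/mol.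

The standard state is the remaining choice. With harmonic modes the figure becomes a barrier in free energy (harmonic, 1 M) above the separated molecules at ωB97M-V/def2-TZVP//B3LYP-D3(BJ)/def2-SVP in the gas phase that comes to 27.3 kcal/mol. With the low-mode treatment it is a barrier in free energy (low modes after Grimme, 1 M) above the separated molecules at ωB97M-V/def2-TZVP//B3LYP-D3(BJ)/def2-SVP in the gas phase that comes to 28.0 kcal/mol.

The step ends with a reaction energy in electronic energy between the minima at the two ends of the path at ωB97M-V/def2-TZVP//B3LYP-D3(BJ)/def2-SVP in the gas phase that comes to -49.5 kcal/mol. It also shows a reaction energy in electronic energy between the minima at the two ends of the path at B3LYP-D3(BJ)/def2-SVP in the gas phase that comes to -47.7 kcal/mol.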